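`[CoH:5]<-1(<-[C-]#[O+])(<-[C-:1]#[O+])(<-[P:6](c2ccccc2)(c2ccccc2)c2ccccc2)<-[CH:3](=[CH2:2]1)[C@@]1(O)CC[C@@]2([C@](C)([C@@H]1C)CC[C@H]2C)C`

Beside the metal sit a hydride, H5, and a terminal alkene, C3-C2, whose inner carbon C3 carries a tertiary alcohol carbon set in a fused ring system dotted with methyl groups. We put the step on the board: `[CoH:5]<-1(<-[C-]#[O+])(<-[C-:1]#[O+])(<-[P:6](c2ccccc2)(c2ccccc2)c2ccccc2)<-[CH:3](=[CH2:2]1)[C@@]1(O)CC[C@@]2([C@](C)([C@@H]1C)CC[C@H]2C)C>>[Co:5](<-[C-]#[O+])(<-[P:6](c1ccccc1)(c1ccccc1)c1ccccc1)(<-[C-:1]#[O+])[C@@H:3]([C@@]1([C@@H](C)[C@]2(C)CC[C@@H](C)[C@@]2(CC1)C)O)[CH3:2]`.

The drawing shows an insertion of an alkene into a cobalt-hydrogen bond that gives the branched alkyl. At the start Co5 carries triphenylphosphine and two carbon monoxide ligands. The action lives among Co5, H5, C2 and C3, while the alcohol and the rings stay as they are. C2-H5 forms, and Co5-H5 and Co5-C2 pass into an agostic contact. All three points were computed with paired spins, as a singlet.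

The board leaves us with questions. How does the alkene lie against the cobalt-hydrogen bond, and does it finish turning by the saddle point? Where does the phosphine stand relative to H5 as the step runs? How far has H5 travelled toward C2 in the transition structure? What holds between Co5 and the new methyl group once the step is done? And what does the climb cost?

The neural network potential OrbMol v2 supplied both geometries and energies; OrbMol v2 aims to copy ωB97M-V/def2-TZVPD, and a small network taught at this level on similar steps corrected energies and geometries alike. We begin with the alkene. At the start the alkene lies across the line from Co5 to H5, and at the transition state it is still partly turned. On Co5, P6 starts beside H5, and at the end it still stands beside H5. Now we follow H5 and its neighbours. At the saddle point C2-H5 is 1.62 Å, after the step 1.16 Å. Co5-H5 runs from 1.47 Å before the step to 1.49 Å in the transition structure and to 1.75 Å after the step. Co5-C2 runs from 2.05 Å before the step to 2.06 Å at the saddle and to 2.20 Å after the step. At the saddle point the angle Co5-H5-C2 comes to 83°. At the end H5 and C2 are held by Co5 in an agostic contact, which the drawing omits. We turn to the carbon skeleton of the alkene. C3-C2 is 1.40 Å before the step, 1.42 Å in the transition state and 1.50 Å after the step. At the transition state Co5-C3 is 2.05 Å, after the step 1.97 Å. C1 belongs to a carbonyl ligand on Co5, and we keep an eye on it too. Before the step Co5-C1 is 1.82 Å, at the saddle point 1.78 Å, after the step 1.77 Å.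

Values are gas-phase electronic energy, measured from the starting form. The path takes a climb of 11.0 kcal/mol to the saddle point. The barrier rests on one starting conformer. The end lies 2.6 kcal/mol below the start. From the end we read a return barrier of 13.6 kcal/mol. Electronic energies hold no zero-point energy, and a hydrogen moves in this step. Forms with the ligands rearranged were not computed. No other reactive group of the molecule was tried. Only this step of the cycle was calculated. The drawing fixed which carbon ends on cobalt, and the calculation did not choose it.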